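The trifluoromethyl member is drawn as `O=c1o[cH:9][cH:6][c:1](C(F)(F)F)[cH:2]1.FC(F)(F)[C:3]#[CH:8]>>O=C1O[C@H:9]2[CH:6]=[C:1](C(F)(F)F)[C@@H:2]1[C:3](C(F)(F)F)=[CH:8]2`, and the methoxy member as `O=c1o[cH:9][cH:6][c:1](C(F)(F)F)[cH:2]1.CO[C:3]#[CH:8]>>CO[C:3]1=[CH:8][C@@H:9]2OC(=O)[C@H:2]1[C:1](C(F)(F)F)=[CH:6]2`. The two reactions drawn here belong to one class: read from left to right, each is a Diels-Alder reaction of a 2-pyrone with an alkyne.

The single change between the two structures is the group on C3 of the alkyne: a trifluoromethyl group in the trifluoromethyl member, a methoxy group in the methoxy member. C3 is a reacting atom, and the changed group sits directly on it. The other alkyne carbon, C8, carries a hydrogen in both members. The pyrone is the same molecule in both: a six-membered cyclic ester in which the ring oxygen is bonded to C9 and to the carbonyl carbon, and the carbonyl carbon is bonded to C2. The remaining ring carbons run from C2 through C1 and C6 to C9. C1 bears a trifluoromethyl group in both members and stands next to the reacting atom C2. In each reaction two bonds form, C2-C3 and C9-C8, and no bond breaks. C2-C1 and C6-C9 drop to single bonds, C1-C6 rises to a double bond, and C3-C8, a triple bond in the alkyne, becomes a double bond. Each product is a bicyclic lactone with C2 and C9 as bridgeheads, linked by three bridges of two atoms each: the ester unit, the pair C1 and C6, and the pair C3 and C8. The product of the trifluoromethyl member carries trifluoromethyl groups on C1 and C3; that of the methoxy member carries a trifluoromethyl group on C1 and a methoxy group on C3.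

Both levels use one set of geometries, optimised at B3LYP-D3(BJ)/def2-SVP; the barriers are given in electronic energy, in the gas phase; which barrier is the lower is said only for gaps over 1.0 kcal/mol; either member's barrier starts from the separated molecules. The trifluoromethyl member's barrier stands at 24.4 kcal/mol and the methoxy member's at 25.0 kcal/mol at B3LYP/def2-SVP: 0.6 kcal/mol apart, and so too close to call. At B3LYP-D3(BJ)/def2-SVP the calculation gives 15.2 kcal/mol for the trifluoromethyl member and 16.8 kcal/mol for the methoxy member; the trifluoromethyl member's is the lower by 1.6 kcal/mol. The change from B3LYP/def2-SVP to B3LYP-D3(BJ)/def2-SVP moves the trifluoromethyl member's barrier by -9.2 kcal/mol and the methoxy member's by -8.2 kcal/mol; with its sign, as the methoxy member's barrier less the trifluoromethyl member's, the gap reads +0.6 kcal/mol and then +1.6 kcal/mol: a move of 1.0 kcal/mol. Taking the counted pairs of the class together, 533 pairs of 315 reactions, the median size of a barrier's move is 9.3 kcal/mol, that of a gap's move 0.9 kcal/mol; 2.0 kcal/mol or less is the move of eight gaps in ten; of the 329 pairs whose gap is called at B3LYP/def2-SVP, the order at B3LYP-D3(BJ)/def2-SVP is the same in 238, the reverse in 6 and too close to call in 85; this pair is among those counted. If a further pair of this class is in question, the gap at B3LYP/def2-SVP carries over to B3LYP-D3(BJ)/def2-SVP as it is, within 2.0 kcal/mol in eight cases of ten; the barriers themselves move at least twice as far: 9.3 kcal/mol in the median against 0.9 kcal/mol; these numbers are on the change of level alone, not on how true either level is. For this pair the gap's move is 1.0 kcal/mol: within the 2.0 kcal/mol that covers eight cases of ten; the order of the two is too close to call at B3LYP/def2-SVP and called at B3LYP-D3(BJ)/def2-SVP, with the trifluoromethyl member the lower.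

How often such an estimate holds was counted on some computed cases of the class; for further cases it may hold less often.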